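Begin with the drawing itself: `COC(=O)[C@@H]1CC[N:2]1C[C@@H](O)Cn1ccnc1[N+](=O)[O-].[CH3:6][Cl:7]>>COC(=O)[C@@H]1CC[N@+:2]1(C[C@@H](O)Cn1ccnc1[N+](=O)[O-])[CH3:6].[Cl-:7]`. The substrate holds a four-membered ring with one nitrogen in it. That ring nitrogen is N2. One ring carbon next to N2 bears a methyl ester group, and the substituent outside the ring on N2 is a three-carbon chain with a hydroxyl group on its middle carbon and a nitro-substituted imidazole ring at its far end. C6 carries three hydrogens and Cl7. Between the two sides of the drawing, N2-C6 forms and C6-Cl7 breaks. In the product N2 bears a formal positive charge, and Cl7 stands apart as chloride.

The change drawn is an SN2 attack on an alkyl halide by a tertiary amine.

A sceptic needs two things before accepting any figure for this step. How high is the saddle point, and what exactly is that height measured in? Any height needs its terms: the measure is gas-phase electronic energy, from the separate molecules, if nothing else is said. A neural network potential named OrbMol v2 produced geometries and energies. For this step the calculation finds a barrier that comes to 34.5 kcal/mol in electronic energy above the separate molecules. The barrier is that of one starting conformer.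

Is electronic energy the only kind worth asking about? The treatment of low modes after Grimme gives each vibration an entropy between that of a harmonic oscillator and that of a free rotor, nearer the rotor the softer the vibration, while zero-point energy and enthalpy stay harmonic. With that treatment, the computed step shows a barrier that comes to 47.1 kcal/mol in free energy (1 atm, 298 K, low modes treated after Grimme) above the isolated molecules. Set against the first figure, free energy in place of electronic energy lifts the barrier from the isolated molecules by 12.6 kcal/mol.

One question remains: from where is the count made? Two partners offer two possible zeros, so the same saddle point needs checking against each. In electronic energy the calculation also gives a barrier that comes to 38.5 kcal/mol in electronic energy above the complex of the two partners. The electronic barrier is 4.0 kcal/mol higher from the two partners' complex than from the isolated molecules. In free energy the saddle point stands at a barrier that comes to 40.4 kcal/mol in free energy above the partners' complex. The potential was trained to match ωB97M-V/def2-TZVPD.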